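I begin where the forecaster began. The forecaster pictured a double hydrogen transfer with both hydrogens moving at once. That was its first thought on seeing the two molecules.

I set the structures down myself. The reactants are `[H]/[N:1]=[C:9](\C)O` and `CO[CH2:3][CH3:8]`. The products are `CO[CH:3]=[CH2:8]` and `C[CH:9](O)[NH2:1]`. I read off the changes. H3-C3 breaks and C9-H3 forms. H8-C8 breaks and N1-H8 forms. C3-C8 rises to a double bond. C9-N1 drops to a single bond. I count the reacting atoms: C3, H3, C9, N1, H8, C8. That makes a ring of six atoms at the saddle point.

Now the forecaster's reasoning, step by step. The forecaster reasoned that two strong bonds from carbon to hydrogen would have to be stretched in one motion. It reasoned that the return from the new bonds would arrive only toward the end. The forecaster thought the methoxy group would ease the loss of H3 somewhat. It thought the hydroxyl group would leave C9 ready to accept H3 as a hydride-like atom. H8 was expected to go as a proton-like atom to a basic nitrogen. Even so, the forecaster concluded that the barrier should be costly for a transfer between neutral partners. On geometry, the forecaster expected a saddle point that would look like the products. H8-C8 should be well stretched there, and N1-H8 should be short. The forecaster judged that the forming bonds would stand beyond the middle of their change, so it guessed a late transition state.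

I turn to the calculation, geometry to begin with. The saddle point shows 1.41 Å for C9-H3 and 1.18 Å for N1-H8 and 1.31 Å for H3-C3 and 1.54 Å for H8-C8 at the transition state. I set the two breaking bonds side by side: H8-C8 at the transition state, 1.54 Å, is longer than H3-C3, 1.31 Å.

Next I ask how much bonding each contact carries. One convention is needed: by bond order is meant the Wiberg bond order in the IAO basis, by charge the IAO charge, at B3LYP-D3(BJ)/def2-SVP on the data set's geometries. On the two forming bonds: the bond order of N1-H8 at the transition state, 0.60, is larger than that of C9-H3, 0.39. On the two breaking bonds: the bond order of H3-C3 at the transition state, 0.53, is larger than that of H8-C8, 0.32. The two skeleton bonds of the ring come out as C3-C8 with a bond order of 1.32 at the transition state and C9-N1 with a bond order of 1.29. On the share of change around H8: N1-H8 stands at 64% of its change in bond order, and H8-C8 stands at 66% of its change in bond order. On the share of change around H3: C9-H3 stands at 43% of its change in bond order, and H3-C3 stands at 44% of its change in bond order. Over the whole ring, on average the four forming and breaking bonds stand at 54% of their change in bond order.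

I look at the charges as well. The calculation gives a charge of 0.20 e on H8 and a charge of 0.10 e on H3. The two atoms on either side of H8 carry a charge of -0.50 e on N1 and a charge of -0.47 e on C8.

Now I need energies. The convention is this: unless something else is named, an energy here is an electronic energy at B3LYP-D3/TZVP in the gas phase, and a barrier is counted from the separate reactants, each as the data set optimised it on its own. The saddle point and the energies, at B3LYP-D3/TZVP, come from the RGD1 data set, which assigned the saddle point to this reaction with a trained classifier and reports no path followed from it at a DFT level; ours, on the data set's geometries, are the bond orders and charges, at B3LYP-D3(BJ)/def2-SVP. For the climb the calculation gives a barrier in electronic energy at B3LYP-D3/TZVP in the gas phase (above the separate reactants, each as the data set optimised it on its own) that comes to 59.9 kcal/mol. Between the two sides it gives a reaction energy in electronic energy at B3LYP-D3/TZVP in the gas phase (between the molecules of the two sides, each as the data set optimised it on its own) that comes to 14.7 kcal/mol. For the way back it gives a reverse barrier in electronic energy at B3LYP-D3/TZVP in the gas phase (above the separate products, each as the data set optimised it on its own) that comes to 45.3 kcal/mol.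

The verdicts remain, one item at a time. On the barrier: the blind forecast of 48.0 kcal/mol for the barrier in electronic energy at B3LYP-D3/TZVP in the gas phase (above the separate reactants, each as the data set optimised it on its own) lies 11.9 kcal/mol under the calculated value. On the bond to nitrogen: the blind forecast of 1.22 Å for N1-H8 at the transition state is 0.04 Å longer than the calculated value and counts as a hit. On the bond that the methyl carbon gives up: the forecast of 1.45 Å for H8-C8 is 0.09 Å shorter than the calculated value and counts as a hit. On the position of the saddle point: the blind forecast that the transition state would be late does not hold: this is a central transition state.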